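When `[N-]=[N+]=O` adds across the triple bond of `C#CCc1ccccc1OC`, which two orientations are open, and how do their transition states compare?

Start with the drawn structures. In `COc1ccccc1C[C:7]#[CH:9]` the triple bond joins C7 and C9. C7 carries a methylene group, and that group links it to a benzene ring with a methoxy group on the neighbouring ring carbon. C9 carries a hydrogen and nothing else. In `[N-:8]=[N+:3]=[O:4]` three atoms stand in a row: N8 at one end, N3 in the middle and O4 at the other end. N3 carries the formal positive charge and N8 the formal negative charge.

Each end of this chain must bond to one alkyne carbon, and a ring of five atoms closes. There are two ways to do this. One way is the substituted carbon at oxygen path, `[N-:8]=[N+:3]=[O:4].COc1ccccc1C[C:7]#[CH:9]>>COc1ccccc1C[c:7]1[o:4][n:3][n:8][cH:9]1`: O4-C7 forms, N8-C9 forms, and the product is `COc1ccccc1Cc1cnno1`. The other way is the substituted carbon at nitrogen path, `[N-:8]=[N+:3]=[O:4].COc1ccccc1C[C:7]#[CH:9]>>COc1ccccc1C[c:7]1[n:8][n:3][o:4][cH:9]1`: O4-C9 forms, N8-C7 forms, and the product is `COc1ccccc1C[c:7]1[cH:9][o:4][n:3][n:8]1`. Each product ring holds O4, N3, N8, C7 and C9, and the arm stays on C7. What differs is the ring neighbour of C7: O4 in one product, N8 in the other.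

The forecaster reasoned that nitrous oxide would be an electron-poor dipole and that the alkyne would donate into it. The forecaster thought that N8 would be the end that reaches out to partners and that O4 would be the tighter end. It reasoned that the arm on C7 would push a little density toward C9, so that C9 would carry the larger share of the alkyne's donating orbital. The forecaster argued that N8 should therefore bond to C9 and that O4 should close onto C7. The forecaster judged that the small oxygen should stand next to the arm. The forecaster expected that the two barriers would lie close together and that the substituted carbon at oxygen path would have the lower one.

For the energies, unless the sentence names something else, read every energy as electronic energy at ωB97M-V/def2-TZVP on geometries from B3LYP-D3(BJ)/def2-SVP in the gas phase and every barrier as measured from the separated molecules. The blind forecast that the substituted carbon at oxygen path would have the lower barrier does not hold: the barrier in electronic energy above the separated molecules at ωB97M-V/def2-TZVP//B3LYP-D3(BJ)/def2-SVP in the gas phase on the substituted carbon at nitrogen path, 27.9 kcal/mol, and that on the substituted carbon at oxygen path, 27.2 kcal/mol, are about the same.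

Now the gap. The barrier in electronic energy above the separated molecules at ωB97M-V/def2-TZVP//B3LYP-D3(BJ)/def2-SVP in the gas phase of the substituted carbon at oxygen path and that of the substituted carbon at nitrogen path lie 0.7 kcal/mol apart, which counts as about the same. On the choice between the two paths, the substituted carbon at oxygen path and the substituted carbon at nitrogen path lie too close to name a winner.

Next come the transition states themselves, where the reacting atoms form a ring of five atoms in each path. The charges are IAO charges and the bond orders are of Wiberg's kind, in the IAO basis, at B3LYP-D3(BJ)/def2-SVP. The transition state is early in both paths.

How far have the new bonds come? Take O4-C7 and N8-C9 in turn. O4-C7 stands at 21% of its change in bond order at the transition state of the substituted carbon at oxygen path, and N8-C9 stands at 31% of its change in bond order. The same question goes to O4-C9 and N8-C7. O4-C9 stands at 24% of its change in bond order at the transition state of the substituted carbon at nitrogen path, and N8-C7 stands at 29% of its change in bond order.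

What do the ring atoms carry at these saddle points? At the nitrogen end, the charge on N8 at the transition state of the substituted carbon at nitrogen path, -0.16 e, and that at the transition state of the substituted carbon at oxygen path, -0.15 e, are about the same. The oxygen end shows -0.29 e on O4 at the transition state of the substituted carbon at oxygen path and -0.27 e on O4 at the transition state of the substituted carbon at nitrogen path. The alkyne carbon with the arm shows 0.04 e on C7 at the transition state of the substituted carbon at oxygen path and -0.01 e on C7 at the transition state of the substituted carbon at nitrogen path. The alkyne carbon with the hydrogen shows -0.22 e on C9 at the transition state of the substituted carbon at oxygen path and -0.17 e on C9 at the transition state of the substituted carbon at nitrogen path.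

Now the two products. The reaction energy in electronic energy between the separate, relaxed molecules of the two sides at ωB97M-V/def2-TZVP//B3LYP-D3(BJ)/def2-SVP in the gas phase on the substituted carbon at nitrogen path, -46.7 kcal/mol, is higher than that on the substituted carbon at oxygen path, -48.8 kcal/mol.

A second pair of barriers remains. The barrier in electronic energy above the separated molecules at B3LYP-D3(BJ)/def2-SVP in the gas phase on the substituted carbon at nitrogen path, 22.6 kcal/mol, and that on the substituted carbon at oxygen path, 21.7 kcal/mol, are about the same.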